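`C=N[C:1](C)=[CH2:7].C/[N:2]=[N:5]/[NH2:4]`

Question: what barrier does the step have in which H4 passes from N4 to C7 while N2 bonds to C1, and what does its transition state look like?

The forecaster saw the structures, the bonds that change, the level and the medium, and it saw no number of the calculation. Partner A is `C/[N:2]=[N:5]/[NH2:4]`, which bears N2, N4, N5 and H4, and partner B is `C=N[C:1](=[CH2:7])C`, which bears C1 and C7. In partner A, H4 sits on N4, N5 links N4 to N2, and N2 carries the methyl group. In partner B, C1 carries a methyl group and the imine nitrogen, and it is double-bonded to the terminal carbon C7. The bonds N2-C1 and H4-C7 form, and N4-H4 breaks. N4-N5 rises to a double bond, while N5-N2 and C1-C7 each drop to a single bond. The reacting atoms form a ring of six atoms: H4, N4, N5, N2, C1 and C7.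

The forecaster reasoned that a strong N4-H4 bond would make the hydrogen transfer more demanding than in carbon-only ene reactions. It reasoned that C1 would become a fully substituted carbon and that this would add to the cost. It expected the imine group to help the attack of N2 on C1 and to make C7 the natural acceptor of the hydrogen. The forecaster concluded that these features would set the barrier. For the geometry, the forecaster reasoned that H4 should stand roughly midway between N4 and C7. It expected H4 to sit somewhat closer to N4, since it thought N4-H4 the stronger and shorter bond. The forecaster concluded that the transition state would be neither early nor late but central.

Now the energy. What follows is electronic energy at ωB97M-V/def2-TZVP on geometries from B3LYP-D3(BJ)/def2-SVP in the gas phase wherever nothing else is named, with each barrier counted from the separated molecules. On the geometries optimised at B3LYP-D3(BJ)/def2-SVP, the saddle point's and those of the minima on both sides, the barrier in electronic energy above the separated molecules in the gas phase comes to 25.0 kcal/mol at B3LYP-D3(BJ)/def2-SVP, 33.8 kcal/mol at M06-2X/def2-TZVP and 33.8 kcal/mol at ωB97M-V/def2-TZVP. The blind forecast of 32.0 kcal/mol for the barrier in electronic energy above the separated molecules at ωB97M-V/def2-TZVP//B3LYP-D3(BJ)/def2-SVP in the gas phase was 1.8 kcal/mol too low, which counts as a hit.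

The saddle point has a single imaginary frequency of 961i cm-1. Of the stretching of the three forming and breaking bonds in the imaginary mode, N4-H4 makes up 54%, and of the stretching of the three forming and breaking bonds in the imaginary mode, N2-C1 makes up 1%.

On the carbon side of the hydrogen transfer, the optimised structure has H4-C7 measuring 1.27 Å at the transition state; the forecast of 1.45 Å for H4-C7 was 0.18 Å too long. On the nitrogen side, the path starts from N4-H4 measuring 1.03 Å at the reactant end of the path, and the saddle point has N4-H4 measuring 1.42 Å at the transition state. The forecast of 1.25 Å for N4-H4 was 0.17 Å too short. The calculation also has N2-C1 measuring 2.26 Å and N2-C1 measuring 1.50 Å at the product end of the path.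

The remaining question is how far the bonds have come. By bond order is meant the Wiberg bond order in the IAO basis, by charge the IAO charge, at B3LYP-D3(BJ)/def2-SVP. The bond order of N2-C1 at the transition state, 0.28, is smaller than that of H4-C7, 0.54. In the chain of heavy atoms, the calculation has an N4-N5 bond order of 1.44 at the transition state, an N5-N2 bond order of 1.47 and a C1-C7 bond order of 1.23. H4-C7 has covered 55% of the way to its product bond order, N4-H4 has covered 58% of the way to its product bond order, and N2-C1 has covered 30% of the way to its product bond order. The three forming and breaking bonds have made 48% of their change in bond order on average. The blind forecast that the transition state would be central holds: the saddle point is central.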